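Student: In `C=C/[CH:9]=[N+:1](/C)[CH2-:4].C[C:6]#[C:5]c1ncco1>>C=C[C@H:9]1[N:1](C)[CH2:4][C:6](C)=[C:5]1c1ncco1`, how high is the barrier, and how far along are the new bonds at the transition state?

Tutor: On seeing these structures, the forecaster thought that both new bonds would form in the same transition state. Let us first read what is drawn. The step drawn here, read from left to right, is a 1,3-dipolar cycloaddition of an azomethine ylide to an alkyne. Partner A is `C=C/[CH:9]=[N+:1](\[CH2-:4])C`, which bears N1, C4 and C9, and partner B is `C[C:6]#[C:5]c1ncco1`, which bears C5 and C6.

In partner A, N1 carries a methyl group and stands between C9 and C4. As drawn, N1 bears the positive formal charge and C4 the negative one. C9 is double-bonded to N1 and also carries the vinyl group, while C4 is a bare methylene end. In partner B, C5 and C6 are joined by a triple bond. C5 carries the oxazolyl ring and C6 carries a methyl group. Across the arrow, C9-C5 and C4-C6 are the two bonds that form, and C9-N1 drops to a single bond. In the product, N1, C4, C6, C5 and C9 stand in a ring of five atoms, with a double bond between C5 and C6.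

Now follow the forecast. The forecaster reasoned that the barrier would pay for lost conjugation in partner A and for bending the linear alkyne. It thought that incipient bonding at two sites should pay part of that back. The forecaster argued that C4 should be the main nucleophilic end, since C9 would share its charge with the vinyl group. It reasoned that the oxazolyl ring should polarize the triple bond and make C6 the better site for attack. The forecaster concluded that C4-C6 should be the shorter contact at the transition state and C9-C5 the longer one. The forecaster assumed that the alkyne lacked a strong activating group and that the ylide was only modestly stabilized, and it thought that neither a vanishing barrier nor a high one should result. The forecaster expected long bonds and an alkyne only slightly bent, and it concluded that the transition state should come early.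

Now we can turn to the calculation. For the energies, the level is ωB97M-V/def2-TZVP//B3LYP-D3(BJ)/def2-SVP in the gas phase, the energies are given in electronic energy and a barrier is counted from the complex of the two partners, unless something else is named. How high is the climb? The calculation gives a barrier of 7.5 kcal/mol above the complex of the two partners, in electronic energy at ωB97M-V/def2-TZVP//B3LYP-D3(BJ)/def2-SVP in the gas phase. The blind forecast of 11.0 kcal/mol for the barrier in electronic energy above the complex of the two partners at ωB97M-V/def2-TZVP//B3LYP-D3(BJ)/def2-SVP in the gas phase came out 3.5 kcal/mol too high. For the whole step, the energy change is a -77.8 kcal/mol reaction energy between the minima at the two ends of the path, in electronic energy at ωB97M-V/def2-TZVP//B3LYP-D3(BJ)/def2-SVP in the gas phase.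

And how long are the two new contacts at the saddle point? The optimised structure has a C9-C5 distance of 2.78 Å at the transition state. The forecast of 2.50 Å for C9-C5 came out 0.28 Å too short. The second contact comes out as a C4-C6 distance of 2.24 Å. The forecast of 2.25 Å for C4-C6 came out 0.01 Å too long, which counts as a hit. The finished ring has a C9-C5 distance of 1.52 Å at the product end of the path and a C4-C6 distance of 1.50 Å.

How far have the bonds come? To answer that, by bond order is meant the Wiberg bond order in the IAO basis, by charge the IAO charge, at B3LYP-D3(BJ)/def2-SVP. The two new bonds show a bond order of 0.11 for C9-C5 at the transition state and a bond order of 0.30 for C4-C6. The bonds that the partners bring with them stand at a bond order of 1.33 for C9-N1, a bond order of 1.29 for N1-C4 and a bond order of 2.45 for C5-C6. Between the partners, partner A has given up 0.22 e of charge at the transition state, and partner B has taken up 0.22 e of charge at the transition state. Measured against the whole path, C9-C5 stands at 11% of its change in bond order at the transition state, and C4-C6 stands at 29% of its change in bond order. At the transition state, C4-C6 is further along than C9-C5. The two forming bonds have made 20% of their change in bond order on average at the transition state, with a synchronicity of 0.54 at the transition state. The blind forecast that the transition state would be early holds: the transition state is early.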